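A: The forecaster's first thought on seeing `C=[CH:2][C:4](C)(C)[C:6](=[O:9])[N:5](C)C` was that the four reacting atoms should close a small ring at the transition state. It reasoned that orbital overlap in such a ring would be poor. From that the forecaster concluded that the barrier should stand above those of six-centre rearrangements.

B: What do the drawn structures themselves say?

A: In the reactant C4 carries two methyl groups, the vinyl carbon C2 and the carbonyl carbon C6. N5 is bonded to C6 and bears two methyl groups of its own. The products are `C[C:4](C)=[C:6]=[O:9]` and `C=[CH:2][N:5](C)C`. Between the two sides N5-C2 forms, C4-C2 breaks and N5-C6 breaks. C4-C6 rises to a double bond.

B: What was thought to help?

A: The forecaster argued that the two methyl groups on C4 would stabilise that carbon as C4-C2 lengthens. It reasoned that the lone pair on N5 would be partly freed as N5-C6 stretches, so that bond formation to C2 could keep pace with the cleavage.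

B: And against that?

A: The forecaster judged that cutting an amide carbon-nitrogen bond and a carbon-carbon single bond should cost electronic energy. It inferred that the transition state should therefore look like the products. The forecaster pictured C4-C2 as long there, and it expected N5-C6 to be stretched somewhat less.

The energies are electronic energies at B3LYP-D3/TZVP in the gas phase, each side as the set optimised it, each molecule on its own: the energies and the saddle point come from the RGD1 data set, which assigned the saddle point to this reaction with a trained classifier and reports no path followed from it at a DFT level. Ours are the bond orders (Wiberg, IAO basis) and the IAO charges, at B3LYP-D3(BJ)/def2-SVP on the set's geometries.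

B: Take the geometry of the ring, beginning with the carbon-carbon bond.

A: The optimised saddle point has C4-C2 at 1.90 Å at the transition state. The forecast of 2.10 Å for C4-C2 was 0.20 Å too long.

B: Now the amide bond.

A: The same structure shows N5-C6 at 1.58 Å. On that distance: the forecast of 1.90 Å for N5-C6 was 0.32 Å too long.

B: And the new bond to nitrogen?

A: The ring of four atoms is completed by N5-C2 at 1.59 Å.

B: Lengths are one measure. What do the bond orders say?

A: The computed values are an N5-C2 bond order of 0.78 and a C4-C2 bond order of 0.54. For the two breaking bonds, the bond order of C4-C2 at the transition state, 0.54, is smaller than that of N5-C6, 0.76.

B: How do C4-C6 and the carbonyl bond stand?

A: The analysis assigns a C4-C6 bond order of 1.11 at the transition state and a C6-O9 bond order of 1.84.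

B: How far has each of the three come, as a share of its own change?

A: N5-C2 stands at 67% of its change in bond order, and C4-C2 stands at 45% of its change in bond order. N5-C6 stands at 37% of its change in bond order.

B: So how does the forming bond stand against each breaking one?

A: At the transition state, C4-C2 is less advanced than N5-C2, and N5-C2 is further along than N5-C6 at the transition state.

B: Is there a single figure for the spread?

A: The shares yield a synchronicity of 0.83 at the transition state.

B: And their mean?

A: The three forming and breaking bonds have made 50% of their change in bond order on average at the transition state. As to the look of the saddle point, the blind forecast that the transition state would be late does not hold: this is a central transition state.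

B: Then the energies. What separates the two sides?

A: The calculation gives a 32.4 kcal/mol reaction energy.

B: And the way back?

A: The back reaction meets a reverse barrier of 45.6 kcal/mol above the separate products.

B: How high is the forward climb?

A: The fragmentation has a barrier of 78.1 kcal/mol above the reactant. Concerning this height, the blind forecast of 48.0 kcal/mol for the barrier was 30.1 kcal/mol too low.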